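The forecaster reasoned from the fluorines before anything else: a carbene carbon flanked by two of them should be strongly stabilized. The step in question is `[F:9][C:5][F:4].CC(=O)OCC(C)(C)[C:6]#[CH:1]>>CC(=O)OCC(C)(C)[C:6]1=[CH:1][C@@:5]1([F:9])[F:4]`. The step drawn here, read from left to right, is an addition of a singlet carbene to an alkyne (a cyclopropene forms). Partner A is `[F:9][C:5][F:4]`, which bears F4, C5 and F9, and partner B is `[CH:1]#[C:6]C(C)(C)COC(C)=O`, which bears C1 and C6. In partner B, C1 carries a hydrogen, and C6 carries a quaternary carbon with two methyl groups and a methylene that bears the acetate. Two bonds form, C5-C1 and C5-C6. C1-C6 is drawn triple on the left and double on the right. The product contains a three-membered ring.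

The forecaster reasoned that donation from the fluorine lone pairs into the empty p orbital would make the carbene less electrophilic. It thought the addition would therefore have a barrier to climb. It argued that the tightly held pi bond of the alkyne and the incipient ring would raise that barrier further. The forecaster judged the quaternary carbon on C6 to be neither conjugating nor strongly donating. It reasoned that this group would push the carbene toward C1. The forecaster expected an uneven approach, with C5-C1 the shorter forming bond at the transition state and C5-C6 the longer. The forecaster reasoned that two new sigma bonds in place of one pi bond would release energy. It expected an early transition state, with the alkyne still close to linear.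

The calculation locates a saddle point with a single imaginary frequency of 364i cm-1. The optimised structure has a C5-C1 distance of 2.51 Å at the transition state; the forecast of 2.25 Å for C5-C1 came out 0.26 Å too short. On the C6 side stands a C5-C6 distance of 1.95 Å; the forecast of 2.55 Å for C5-C6 came out 0.60 Å too long. Of the stretching of the two forming bonds in the imaginary mode, C5-C6 makes up 75%. For comparison, the finished ring has a C5-C1 distance of 1.45 Å at the product end of the path and a C5-C6 distance of 1.45 Å.

Distances alone leave open what has happened to the electrons. Charges are IAO charges and bond orders are Wiberg bond orders in the IAO basis, at B3LYP-D3(BJ)/def2-SVP. With those measures in hand, the question is how far the bonds have come. The two new bonds carry C5-C1 with a bond order of 0.35 at the transition state and C5-C6 with a bond order of 0.41. The bond between the alkyne carbons carries C1-C6 with a bond order of 2.47. The fluorines on the carbene carbon show F9-C5 with a bond order of 1.05 and C5-F4 with a bond order of 1.05. Measured against the whole path, C5-C1 has made 33% of its change in bond order, and C5-C6 has made 40% of its change in bond order. The two forming bonds have made 37% of their change in bond order on average, with a synchronicity of 0.90 at the transition state. Along the path the bonds change in one stage. The blind forecast that the transition state would be early holds: the saddle point is early.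

Charges can be read only beside their starting values. For the carbene carbon the path runs from C5 with a charge of 0.34 e at the reactant end of the path to C5 with a charge of 0.33 e at the transition state. For the terminal alkyne carbon it runs from C1 with a charge of -0.24 e at the reactant end of the path to C1 with a charge of -0.18 e at the transition state.

The energies of the step remain. What follows is enthalpy at M06-2X/def2-TZVP on geometries from B3LYP-D3(BJ)/def2-SVP in the gas phase wherever nothing else is named, with each barrier counted from the separated molecules. Between the two sides the calculation places a -51.8 kcal/mol reaction energy in enthalpy between the separate, relaxed molecules of the two sides at M06-2X/def2-TZVP//B3LYP-D3(BJ)/def2-SVP in the gas phase. The cost of bending the partners into their saddle-point shapes is unevenly shared: the electronic distortion energy of partner A at B3LYP-D3(BJ)/def2-SVP in the gas phase, 0.7 kcal/mol, is smaller than that of partner B, 6.9 kcal/mol. Beside that distortion the calculation has an electronic interaction energy of -2.8 kcal/mol between the two distorted partners at the transition state at B3LYP-D3(BJ)/def2-SVP in the gas phase. The climb itself comes in as a barrier of 4.7 kcal/mol in electronic energy above the separated molecules at B3LYP-D3(BJ)/def2-SVP in the gas phase. Two continuum media give a view of the surroundings. Going from the gas phase to a conductor-like polarizable continuum model of acetonitrile at B3LYP-D3(BJ)/def2-SVP, in electronic energy, raises the barrier, counted from the separated molecules, by 1.2 kcal/mol. Going from the gas phase to the SMD (solvation model based on density) continuum model of toluene at B3LYP-D3(BJ)/def2-SVP, in electronic energy, lowers the barrier, counted from the separated molecules, by 1.7 kcal/mol. Last comes the barrier. With the saddle point and the minima on both sides kept as optimised at B3LYP-D3(BJ)/def2-SVP, the barrier in enthalpy above the separated molecules in the gas phase comes to 4.9 kcal/mol at B3LYP-D3(BJ)/def2-SVP, 8.6 kcal/mol at M06-2X/6-311+G(d,p), 3.2 kcal/mol at PBE0-D3(BJ)/def2-SVP, 8.6 kcal/mol at ωB97X-D/def2-SVP and 10.0 kcal/mol at M06-2X/def2-TZVP. The blind forecast of 12.0 kcal/mol for the barrier in enthalpy above the separated molecules at M06-2X/def2-TZVP//B3LYP-D3(BJ)/def2-SVP in the gas phase came out 2.0 kcal/mol too high, which counts as a hit.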